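`[H]/N=[C:6](/[OH:7])[CH:3](C)/[CH:1]=[N:9]/[H]`

Notes for later use: bonds and structures first, energies at the end. In step 1 N9-H7 forms and H7-O7 and C3-C6 break. What that leaves behind is two small molecules where there was one. I want to be able to see that from the drawing alone.

The starting molecule is `[H]/N=C/C(C)/C(O)=N\[H]`, with labels `[H]/N=[C:6](/[OH:7])[CH:3](C)/[CH:1]=[N:9]/[H]`. C3 is the carbon in the middle: it has a methyl group, one hydrogen and two arms. One arm is C6, which carries the hydroxyl oxygen O7, with H7 on it, and is doubly bonded to an imine nitrogen that has no label. The second arm is C1, a carbon with one hydrogen that is doubly bonded to the imine nitrogen N9. Counting round from H7 gives O7, C6, C3, C1, N9, and N9 is the atom that H7 is bonded to on the product side. These reacting atoms form the ring of six at the saddle point.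

C3-C6 breaks, and it is the only link between the two arms. The product side holds `C/C=C\N` and `N=C=O`, with labels `C/[CH:3]=[CH:1]\[NH2:9]` and `N=[C:6]=[O:7]`. Read off these drawings: N9 is an amino nitrogen with the former H7 on it. C1-C3 rises to a double bond, N9-C1 drops to a single bond and C6-O7 rises to a double bond. C3 holds on to its methyl group and its hydrogen. In the small molecule C6 stands between two double bonds, one to O7 and one to its nitrogen, and O7 has no hydrogen on it.

How far has each of these bonds come at the saddle point? A word on the measures: the bond orders are of Wiberg's kind, in the IAO basis and the charges are IAO charges, at B3LYP-D3(BJ)/def2-SVP on the data set's geometries. The optimised saddle point shows N9-H7 at 1.07 Å and H7-O7 at 1.62 Å and C3-C6 at 1.70 Å at the saddle point of step 1. For the two bonds to H7 the calculation finds a bond order of 0.72 for N9-H7 and a bond order of 0.17 for H7-O7. The link between the two arms has a bond order of 0.71 for C3-C6. The three bonds whose order changes in the drawings have a bond order of 1.43 for C6-O7, a bond order of 1.18 for C1-C3 and a bond order of 1.58 for N9-C1.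

Now the joint between the two entries, and a caution on the labels. Which of several like atoms carries a label into the next step is our convention, no finding; otherwise an atom keeps its label throughout.

In step 2 C1-C6 and C3-O7 form. The reactant side is the pair just drawn. C1 is the alkene carbon that bears the amino group, and C3 is the alkene carbon that bears the methyl group. C6 is the middle carbon of the small molecule and O7 is its oxygen. Each double bond offers one atom to each new bond, and the reacting atoms form a ring of four at the saddle point.

The product is `[H]/N=C1/OC(C)C1N`, with labels `[H]/N=[C:6]1/[O:7][CH:3](C)[CH:1]1[NH2:9]`. The drawing shows one four-membered ring made of O7, C3, C1 and C6. C1-C3 drops to a single bond and C6-O7 drops to a single bond. C6 has its double bond to nitrogen outside the ring. C3 bears the methyl group and C1 bears the amino group of N9.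

Which of the two new bonds has come further at the saddle point? The computed geometry has C1-C6 at 1.79 Å and C3-O7 at 2.16 Å at the saddle point of step 2. The new bonds come with a bond order of 0.57 for C1-C6 and a bond order of 0.20 for C3-O7. The two remaining bonds of the ring of four stand at a bond order of 1.21 for C1-C3 and a bond order of 1.46 for C6-O7.

For the bookkeeping over both steps I use the fixed wording. From the first structure to the last, by the labels: N9-H7, C1-C6 and C3-O7 are there at the end and were not at the start; H7-O7 and C3-C6 were there at the start and are not at the end.

Questions I leave open. Do the two molecules have other ways to add to each other? Is there some chain of steps between the first and the last structure that keeps the molecule in one part?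

How high does this road stand when the two steps are laid end to end? At B3LYP-D3/TZVP in the gas phase, all energies are electronic energies, without zero-point or thermal corrections; a barrier counts from the side before its step, each molecule optimised on its own. Bond orders and charges are ours, at B3LYP-D3(BJ)/def2-SVP on the RGD1 data set's geometries; the energies, at B3LYP-D3/TZVP, are the set's own; it tied each saddle point to its reaction by a trained classifier and reports no path followed from any of them at a DFT level. The data set computed each step by itself, as a separate entry. Laying them end to end is our doing: one entry's product side is the next entry's reactant side, and its energies in the two entries agree within 0.05 kcal/mol. Nothing in the numbers says that a molecule would take this road. The profile in kcal/mol, heights counted from the starting molecule: step 1, a barrier of 22.0 to a saddle point at 22.0, products at 0.9; step 2, a barrier of 54.8 to a saddle point at 55.7, product at 12.0.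

On whether one step is to be singled out: the largest barrier is step 2's, 54.8 kcal/mol; the largest rise, 55.7 kcal/mol, runs from the starting molecule to step 2's saddle point; both end at that saddle point: judged by electronic energy, the second step of this chain is the slowest. For the second step's saddle point, written out: the products of step 1 lie 0.9 kcal/mol above the starting molecule; step 2's barrier is 54.8 kcal/mol; so its saddle point lies 55.7 kcal/mol above the starting molecule. On the rise: the largest rise from a point of this chain to a later saddle point is 55.7 kcal/mol, from the starting molecule to the saddle point of step 2. For the last structure: the end of this chain lies 12.0 kcal/mol above the starting molecule. For the pair of molecules between the two steps: from the products of step 1 the way back is lower than the way on: 21.1 kcal/mol back over step 1's saddle point, 54.8 kcal/mol on over step 2's. And for the top of the profile: the saddle point of step 2, 55.7 kcal/mol above the starting molecule, is the highest point of this chain.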